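Which bonds change in `C[Si](C)(C)O[C:5]1=[CH:7][CH:8]=[CH:10][CH2:3][S:2](=O)(=O)[CH2:6]1>>C[Si](C)(C)O[C:5](/[CH:7]=[CH:8]\[CH:10]=[CH2:3])=[CH2:6].O=[S:2]=O`, how high is the barrier of this step, and what does that say for a next step of its class?

The bonds to break are C3-S2 and C6-S2, and no bond forms between atoms that are unbonded in the reactant. As drawn, from left to right, this step is a cheletropic loss of sulfur dioxide from a 2,7-dihydrothiepine 1,1-dioxide to a hexa-1,3,5-triene whose middle double bond is cis along the chain. The reactant `C[Si](C)(C)O[C:5]1=[CH:7][CH:8]=[CH:10][CH2:3][S:2](=O)(=O)[CH2:6]1` is a seven-membered ring of C5, C7, C8, C10, C3, S2 and C6, with double bonds between C5 and C7 and between C8 and C10. S2 carries two oxo oxygens and stands between the methylene carbons C3 and C6. C3 is attached to C10, and C6 to C5, which bears the trimethylsilyloxy group. C7, C8 and C10 each carry one hydrogen. S2 leaves with its oxygens as sulfur dioxide `O=S=O`, and the ring opens to the chain `[CH2:3]=[CH:10]/[CH:8]=[CH:7]\[C:5](=[CH2:6])O[Si](C)(C)C`. In that chain C3-C10, C8-C7 and C5-C6 rise to double bonds, while C10-C8 and C7-C5 drop to single bonds. C3 and C6 are now methylene ends.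

On geometries from B3LYP-D3(BJ)/def2-SVP throughout: electronic energies in the gas phase, with barriers from the reactant at its lowest located minimum. This step's barrier reads 17.3 kcal/mol at B3LYP-D3(BJ)/def2-SVP and 33.8 kcal/mol at ωB97M-V/def2-TZVP, a move by +16.5 kcal/mol. For that change the class's median is +16.9 kcal/mol over 109 steps computed alike; eight of ten lie between +16.1 kcal/mol and +17.3 kcal/mol; this step lies inside that span. For a next step of this class computed alike, add the class's median to its barrier at B3LYP-D3(BJ)/def2-SVP and allow 0.8 kcal/mol either way for the barrier at ωB97M-V/def2-TZVP: of the steps counted, eight of ten or more bear that out. Taken as it is, this step's barrier at B3LYP-D3(BJ)/def2-SVP misses the one at ωB97M-V/def2-TZVP by 16.5 kcal/mol; once the median is added the distance is 0.4 kcal/mol (the sum: 34.2 kcal/mol): within the allowance. This step is itself among the 109 steps counted.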